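Look first at what sits on the reacting atoms. In the diene `[CH2:9]=[CH:8]/[CH:7]=[CH:2]/OC` a methoxy group stands on C2, and C9 is a plain methylene end. In the alkene `C/[CH:4]=[CH:3]/[N+](=O)[O-]` the nitro group stands on C3 and a methyl group on C4. Which bonds must change? C9-C4 forms and C2-C3 forms, so a ring closes, giving `CO[C@H]1C=CC[C@H](C)[C@H]1[N+](=O)[O-]`. The reacting atoms make a ring of six at the transition state, and its shape is endo.

What would you say with no computer at hand? The forecaster reasoned that the methoxy group pushes electron density into the diene and that the nitro group pulls density out of the alkene. It reasoned that this pairing should keep the barrier under that of an unsubstituted pair. The forecaster mistakenly thought that joining the methoxy-bearing carbon to the nitro-bearing carbon works against the natural polarisation, so the barrier should be pushed up again; in fact this orientation follows the polarisation, pairing the nucleophilic C9 with the electrophilic C4. For the reaction energy it reasoned that trading two pi bonds for two sigma bonds should release much energy, and that adjacent substituents and lost conjugation of the nitro group would trim the release.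

Now you need a convention: the level is ωB97M-V/def2-TZVP//B3LYP-D3(BJ)/def2-SVP in the gas phase and the energies are given in electronic energy, unless something else is named; a barrier is counted from the separated molecules. For this saddle point the calculation finds a barrier of 14.4 kcal/mol in electronic energy above the separated molecules at ωB97M-V/def2-TZVP//B3LYP-D3(BJ)/def2-SVP in the gas phase. On the height of the climb, the blind forecast of 20.0 kcal/mol for the barrier in electronic energy above the separated molecules at ωB97M-V/def2-TZVP//B3LYP-D3(BJ)/def2-SVP in the gas phase lies 5.6 kcal/mol over the calculated value. The ring closure comes out with a reaction energy of -41.8 kcal/mol in electronic energy between the separate, relaxed molecules of the two sides at ωB97M-V/def2-TZVP//B3LYP-D3(BJ)/def2-SVP in the gas phase. The blind forecast of -30.0 kcal/mol for the reaction energy in electronic energy between the separate, relaxed molecules of the two sides at ωB97M-V/def2-TZVP//B3LYP-D3(BJ)/def2-SVP in the gas phase lies 11.8 kcal/mol over the calculated value.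

From where else can you count? The two partners form a complex, and from there you get a barrier of 17.3 kcal/mol in electronic energy above the complex of the two partners at ωB97M-V/def2-TZVP//B3LYP-D3(BJ)/def2-SVP in the gas phase.

What do other levels make of the same geometries? Side by side, on the geometries optimised at B3LYP-D3(BJ)/def2-SVP, the saddle point's and those of the minima on both sides, the barrier in electronic energy above the separated molecules in the gas phase comes to 6.4 kcal/mol at B3LYP-D3(BJ)/def2-SVP, 13.3 kcal/mol at M06-2X/def2-TZVP, 10.4 kcal/mol at ωB97X-D/def2-SVP and 14.4 kcal/mol at ωB97M-V/def2-TZVP. Taking the shifts one at a time, set against B3LYP-D3(BJ)/def2-SVP, ωB97X-D/def2-SVP//B3LYP-D3(BJ)/def2-SVP raises the barrier, counted from the separated molecules, by 4.0 kcal/mol, both in electronic energy in the gas phase. Likewise, set against B3LYP-D3(BJ)/def2-SVP, M06-2X/def2-TZVP//B3LYP-D3(BJ)/def2-SVP raises the barrier, counted from the separated molecules, by 6.9 kcal/mol, both in electronic energy in the gas phase.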